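`O=[C:3]=[CH:9]Cl.CC[C:4](C)=[C:1]=O`

C9-C1 and C3-C4 are the bonds you have to make in `O=[C:3]=[CH:9]Cl.CC[C:4](C)=[C:1]=O>>CC[C@:4]1(C)[C:3](=O)[C@H:9](Cl)[C:1]1=O`. As drawn, from left to right, this step is a [2+2] cycloaddition of two ketenes to a cyclobutane-1,3-dione. What are you starting from? On the left stands `O=[C:3]=[CH:9]Cl`, chloroketene: C3 is the ketene carbon that carries the oxygen, and C9, doubly bonded to C3, carries the chlorine and one hydrogen. Beside it stands `CC[C:4](C)=[C:1]=O`, ethylmethylketene: C1 carries the oxygen, and C4, doubly bonded to C1, carries an ethyl group and a methyl group. And on the right? One molecule, `CC[C@:4]1(C)[C:3](=O)[C@H:9](Cl)[C:1]1=O`. It has a four-membered ring with two ketone groups at opposite corners. How are the two ketenes joined? Each new bond links the oxygen-bearing carbon of one ketene to the substituted carbon of the other: C9 bonds to C1, and C4 bonds to C3. What is gone? C9-C3 drops to a single bond, and C4-C1 drops to a single bond. Where do the substituents stand now? The chlorine sits on the ring carbon C9, and the ethyl and methyl groups share the opposite corner, C4. Both of these carbons are stereocentres in the product as drawn, and neither is one in the ketenes. For both reaction energies the reactant side's energy is taken off the product side's: a difference between the separate, relaxed molecules of the two sides; energies, geometries and harmonic frequencies alike come from B3LYP-D3(BJ)/def2-SVP, gas phase; throughout this class two molecules become one; each species counts as an ideal gas at 1 atm, 298.15 K. A correction of +16.4 kcal/mol leads from this step's reaction energy of -35.0 kcal/mol in electronic energy to -18.6 kcal/mol in free energy. +14.0 kcal/mol is the entropy term by itself: two freely moving molecules have become one, which trades translation and rotation for vibration; beside the entropy term stands +2.4 kcal/mol of zero-point energy and thermal enthalpy. Leaving the class aside and counting all 22,021 computed steps in which two molecules become one, none larger than 28 non-hydrogen atoms, around a median of +18.1 kcal/mol, four in five of the corrections lie from +16.1 kcal/mol to +19.7 kcal/mol; where no class is known, add 18.1 kcal/mol to the electronic reaction energy and keep a margin of 2.0 kcal/mol. That margin comes from the classes counted, most of them cycloadditions, and does not hold for every class: many steps that join two molecules add only about 15 kcal/mol. Counting this class alone, 52 steps give a median correction of +16.6 kcal/mol, four in five between +15.8 kcal/mol and +17.3 kcal/mol; this step lies inside that range. Knowing the class sharpens the estimate: add 16.6 kcal/mol to the electronic reaction energy of a further step to reach the one in free energy, margin 0.8 kcal/mol, as far as that range reaches from the median; the margins told here describe the correction's spread, not the reaction energy's accuracy. For this step the count of molecules alone leads to -16.9 kcal/mol, the calculation to -18.6 kcal/mol: a gap of 1.7 kcal/mol, inside the count's margin of 2.0 kcal/mol. The class's rule, worked likewise: -35.0 kcal/mol plus 16.6 kcal/mol gives -18.4 kcal/mol, 0.2 kcal/mol from the computed -18.6 kcal/mol, inside the class's margin of 0.8 kcal/mol; on this step the class's rule is the closer of the two.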